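A methyl group and a silyl group flank the carbonyl carbon in the step as drawn: `C[C:2](=[O:7])[SiH2:6]C1CC1>>C[C:2][O:7][SiH2:6]C1CC1`. As drawn, from left to right, this step is a 1,2-shift of silicon from carbon to oxygen in an acylsilane. Start with the left-hand structure. C2 is the carbonyl carbon, and it has three neighbours: the carbon of the methyl group, O7 through a double bond, and Si6 through a single bond. O7 has C2 as its one neighbour. Si6 has four neighbours: C2, two hydrogens and one carbon of a cyclopropyl group, a ring of three carbons. Silicon and oxygen are both attached to C2, and the two are not yet bonded to each other. Neither structure carries a formal charge, and the atoms on the right are the atoms on the left, so reactant and product are isomers. Three bonds change among these three atoms. Si6-C2 breaks. Si6-O7 forms, a new bond between two atoms that share C2 as a neighbour in the reactant. C2-O7 drops to a single bond. What is new in the product is the silicon-oxygen link: O7 now bridges C2 and Si6, and C2 is a carbene carbon bearing two groups as drawn, the methyl group and O7. Si6 still has four neighbours, with O7 in the place of C2. The methyl group stays on C2, and the two hydrogens and the cyclopropyl group stay on Si6 from one side of the arrow to the other. The geometries come from B3LYP-D3(BJ)/def2-SVP; the barriers, electronic energies in the gas phase, count from the reactant at its lowest located minimum. The barrier of this step: 35.6 kcal/mol at B3LYP-D3(BJ)/def2-SVP; 27.9 kcal/mol at ωB97M-V/def2-TZVP; the move, -7.7 kcal/mol. Among the 81 steps of its class computed alike the median move is -7.1 kcal/mol; between -7.7 kcal/mol and -6.7 kcal/mol lie eight of ten: this step lies at the lower edge of that span. What to allow for on a next step of this class computed alike: 0.6 kcal/mol around the barrier at B3LYP-D3(BJ)/def2-SVP with the class's median added, as in eight of ten or more of these steps. For this step too the sum came within the allowance: 28.5 kcal/mol, 0.6 kcal/mol from its barrier at ωB97M-V/def2-TZVP; taken as it is, the barrier at B3LYP-D3(BJ)/def2-SVP misses that at ωB97M-V/def2-TZVP by 7.7 kcal/mol; this step is itself among the 81 steps counted.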